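`C[SiH2:1][CH2:5][C@H:7](c1ccncc1)[F:8]`

Take the reactant as drawn and look at what sits where. Si1 carries a methyl group and two hydrogens, and it is bonded to the methylene carbon C5. C5 is bonded to C7, and C7 bears F8, one hydrogen and a pyridine ring. Silicon and fluorine therefore sit on neighbouring carbons. Here is the step: `C[SiH2:1][CH2:5][C@H:7](c1ccncc1)[F:8]>>C[SiH2:1][F:8].c1cc([CH:7]=[CH2:5])ccn1`. The step drawn here, read from left to right, is a four-centre beta-elimination of a 2-substituted ethylsilane. What can you read across the arrow? Si1-F8 forms, Si1-C5 breaks, C7-F8 breaks, and C5-C7 rises to a double bond. The fluorine ends up on silicon, and C5 and C7 stay on the pyridine ring.

What would you expect from these structures? One would expect silicon to accept a fifth ligand readily. The forecaster reasoned that a lone pair on F8 should begin to bond to Si1 before C7-F8 had lost much. It expected C7-F8 and Si1-C5 to lengthen afterward. The forecaster pictured a path in two stages through one saddle: F8 would close the ring onto Si1, and then the two bonds would break as the alkene formed. The transition state should sit roughly midway, with the silicon-fluorine bond partly made and the carbon-fluorine bond partly broken. The forecaster expected the cyclic arrangement of Si1, C5, C7 and F8 to cost energy. It reasoned that hypervalent silicon should keep the barrier in check, and it expected the silyl group on C5 to help by easing positive character at C7.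

Now walk the path with the calculation. Unless something else is named, barriers are counted from the minimum at the reactant end of the path and given in electronic energy, in the gas phase, at B3LYP-D3(BJ)/def2-SVP. Bond orders are Wiberg bond orders in the IAO basis. Start with the distance between F8 and Si1. At 1% of the stretch of the path in which the bonds change, the electronic energy at B3LYP-D3(BJ)/def2-SVP in the gas phase is 7.9 kcal/mol above the minimum at the reactant end of the path, with Si1-F8 at 2.49 Å (bond order 0.05), Si1-C5 at 1.91 Å (0.86), C7-F8 at 1.43 Å (0.81). Now keep your eye on C7-F8 and Si1-C5. At 51% of that stretch the energy is 33.5 kcal/mol, with Si1-F8 at 1.92 Å (bond order 0.32), Si1-C5 at 2.08 Å (0.56), C7-F8 at 1.90 Å (0.32). At 51% of that stretch the path is not yet at its end: the energy there lies 51.7 kcal/mol above the minimum at the product end of the path. The step has a reaction energy of -18.2 kcal/mol at B3LYP-D3(BJ)/def2-SVP in the gas phase, in electronic energy, between the minima at the two ends of the path.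

Where does the transition state lie? The transition state comes at 52% of the stretch of the path in which the bonds change. Now the three forming and breaking bonds at that point. The blind forecast that the transition state would be central holds: at the transition state the three forming and breaking bonds stand, on average, at 50% of their change in bond order; under 40% counts as early and over 60% as late, so it is central; the per cent of the stretch measures something else, the place on the way. Compare the two breaking bonds there: C7-F8 is further along than Si1-C5 at the transition state.

Do Si1-F8 and C7-F8 change together or one after the other? The blind forecast that Si1-F8 would change before C7-F8 along the path has the numbers leaning against it: they put C7-F8 ahead, though not by enough on every measure for a firm call. Si1-F8 has made half of its change by 54% of the stretch of the path in which the bonds change, and C7-F8 has made half of its change by 44% of that stretch.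

What about the shape of the whole path? The blind forecast that the path would run in two stages does not hold: the path has a single stage.

How high is the climb, then? The calculation gives a barrier of 31.9 kcal/mol at ωB97M-V/def2-TZVP//B3LYP-D3(BJ)/def2-SVP in the gas phase, in electronic energy, above the minimum at the reactant end of the path. Beside it stands a barrier of 33.6 kcal/mol at B3LYP-D3(BJ)/def2-SVP in the gas phase, in electronic energy, above the minimum at the reactant end of the path. The blind forecast of 32.0 kcal/mol for the barrier in electronic energy above the minimum at the reactant end of the path at B3LYP-D3(BJ)/def2-SVP in the gas phase was 1.6 kcal/mol too low, which counts as a hit.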